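`Fc1ccccc1[C:1]#[N+:5][S-:7].N#CC[CH:8]=[CH2:9]`

Bonds to make and bonds to rework, all among C1, N5, S7, C8 and C9, in this reaction: `Fc1ccccc1[C:1]#[N+:5][S-:7].N#CC[CH:8]=[CH2:9]>>N#CC[C@@H:8]1[S:7][N:5]=[C:1](c2ccccc2F)[CH2:9]1`.

The step drawn here, read from left to right, is a 1,3-dipolar cycloaddition of a nitrile sulfide to an alkene.

Two bonds form: C1-C9 joins the carbon end of the nitrile sulfide to the methylene end of the alkene, and S7-C8 joins the sulfur end to the substituted alkene carbon. No bond is marked as breaking outright. C1-N5 is drawn triple on the left and double on the right, and C9-C8 drops to a single bond.

The nitrile sulfide is a three-atom chain, C1, N5 and S7, on a benzene ring. C1 has a triple bond to N5 and a single bond to the ring, and it bears no hydrogen. N5 carries the formal plus charge and is bonded to S7, which carries the formal minus charge and bears nothing else. The benzene ring has one fluorine, on the carbon next to the one that bears C1, which makes it an ortho-fluorophenyl group.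

The alkene is a terminal one. C9 is a methylene end with two hydrogens. C8 bears one hydrogen and a cyanomethyl group, a methylene carbon carrying the cyano group. The cyano group and the fluorine are drawn unchanged on both sides.

The product has one new ring, five-membered, made of sulfur, nitrogen and three carbons. In it, C1 bears the ortho-fluorophenyl group and N5 and S7 carry no formal charge. C8 is a stereocentre, bearing hydrogen, S7, C9 and the cyanomethyl group, and it is drawn in one configuration.

Counted from the separated molecules; in this class two molecules meet at the saddle point; all at B3LYP-D3(BJ)/def2-SVP in the gas phase, the geometries and harmonic frequencies too.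

Added here is the change in zero-point energy, the energy that a molecule's vibrations keep even at absolute zero.

The barrier goes from 4.9 kcal/mol in electronic energy to 5.8 kcal/mol with zero-point energy: by +0.9 kcal/mol.

491 reactions of the class are counted: their median correction is +1.0 kcal/mol, and four of five run from +0.7 kcal/mol to +1.3 kcal/mol.

For a further reaction of the class: its electronic barrier plus 1.0 kcal/mol, margin 0.3 kcal/mol: enough in at least four of five counted reactions.

Here: 4.9 kcal/mol plus 1.0 kcal/mol makes 5.9 kcal/mol, against 5.8 kcal/mol computed: 0.1 kcal/mol apart, inside the margin.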